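Look at the board with me. Here are the two dienes, `C=C(C)C(=C)OC` and `C=C(C)C(=C)C(=O)OC`, and their partner, the aldehyde `O=CCC(F)F`, which carries a difluoromethyl group one carbon away from its carbonyl carbon. Here is the whole reaction for the methoxy member, with its atoms labelled: `CO[C:5]([C:8](C)=[CH2:2])=[CH2:6].FC(F)C[CH:3]=[O:1]>>CO[C:5]1=[C:8](C)[CH2:2][C@H:3](CC(F)F)[O:1][CH2:6]1`.

What can you read off it? A methyl group stands on C8, and the group that varies stands on C5. In one member that group is methoxy, and in the other it is methoxycarbonyl. Neither new bond touches C5 itself, yet it stands right next to C6, the methylene end that meets the oxygen. And which bonds change? C2-C3 forms between the other methylene end and the carbonyl carbon, C6-O1 forms at this end, and a six-membered ring closes. In the drawn product, C3-O1, C2-C8 and C5-C6 drop to single bonds and C8-C5 rises to a double bond.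

Now, what would you expect from the structures alone? The forecaster reasoned that the aldehyde would accept electrons from the diene. It reasoned that the barrier would depend mainly on how electron-rich the diene was. The methoxy oxygen should push density into the diene, and the ester group should pull density out of it. The forecaster concluded that the methoxy member would have the lower barrier by a clear margin.

Unless something else is named, barriers are counted from the separated molecules and given in electronic energy, in the gas phase, at ωB97M-V/def2-TZVP//B3LYP-D3(BJ)/def2-SVP. Each member's transition state is the exo one; the endo paths are not compared here. The blind forecast that the methoxy member would have the lower barrier does not hold: the barrier in electronic energy above the separated molecules at ωB97M-V/def2-TZVP//B3LYP-D3(BJ)/def2-SVP in the gas phase for the methoxycarbonyl member, 19.7 kcal/mol, is lower than that for the methoxy member, 26.8 kcal/mol. As to the size of that gap, the blind forecast of 5.0 kcal/mol for the gap by which the methoxy member would lie below the other, both barriers taken in electronic energy above the separated molecules at ωB97M-V/def2-TZVP//B3LYP-D3(BJ)/def2-SVP in the gas phase, came out 12.1 kcal/mol too large.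

Take the step from methoxy to methoxycarbonyl on C5, and the barrier in electronic energy above the separated molecules at ωB97M-V/def2-TZVP//B3LYP-D3(BJ)/def2-SVP in the gas phase of the methoxycarbonyl member lies 7.1 kcal/mol below that of the methoxy member. How far does that gap hang on the level? The barrier in electronic energy above the separated molecules at B3LYP-D3(BJ)/def2-SVP in the gas phase for the methoxycarbonyl member, 12.3 kcal/mol, is lower than that for the methoxy member, 18.9 kcal/mol.

Now go to the transition states, one bond at a time. The charges are IAO charges and the bond orders are of Wiberg's kind, in the IAO basis, at B3LYP-D3(BJ)/def2-SVP. Which bond stands closest to the changed group? It is C6-O1, with C6 right beside C5. The two members are about the same in the share of its change in bond order that C6-O1 has made, the charge on C2 and the charge on C3, all at the transition state. You can still ask what charge sits on each end of that bond. The charge on C6 at the transition state of the methoxy member, -0.21 e, is more negative than that at the transition state of the methoxycarbonyl member, -0.11 e, and the charge on O1 at the transition state of the methoxycarbonyl member, -0.45 e, is more positive than that at the transition state of the methoxy member, -0.49 e.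

Then the other new bond: how far has C2-C3 come? The share of its change in bond order that C2-C3 has made at the transition state of the methoxycarbonyl member, 44%, is smaller than that at the transition state of the methoxy member, 54%. Stay with the methoxy member and set its two new bonds side by side: at the transition state of the methoxy member, C2-C3 is further along than C6-O1.

Where does the step end, once the ring has closed? The reaction energy in electronic energy between the separate, relaxed molecules of the two sides at ωB97M-V/def2-TZVP//B3LYP-D3(BJ)/def2-SVP in the gas phase for the methoxy member, -26.2 kcal/mol, is higher than that for the methoxycarbonyl member, -35.0 kcal/mol.

Which way does the share of C2-C3 go with the barrier in this pair?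

In this pair the lower barrier in electronic energy above the separated molecules at ωB97M-V/def2-TZVP//B3LYP-D3(BJ)/def2-SVP in the gas phase goes with the smaller share of its change in bond order that C2-C3 has made at the transition state.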